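Bonds to make in `C/[N+:1]([CH2-:9])=[CH:5]/C#N.C1CC1[C:8]#[CH:3]>>C[N:1]1[CH2:9][C:8](C2CC2)=[CH:3][C@@H:5]1C#N`: C5-C3 and C9-C8, both joining the two molecules on the left, and no pair of atoms bonded on the left comes apart on the right. The step drawn here, read from left to right, is a 1,3-dipolar cycloaddition of an azomethine ylide to an alkyne.

The ylide is a three-atom chain, C9, N1, C5, drawn with a formal positive charge on N1 and a formal negative charge on C9, a methylene end. N1 also bears a methyl group, and the chain is drawn with a double bond between the nitrogen and C5. C5 carries one hydrogen and the cyano group. The alkyne is terminal: C3 carries the hydrogen and C8 the cyclopropyl group.

The pairing as drawn puts the methylene end C9 on the cyclopropyl-bearing C8, and the cyano-bearing C5 on the hydrogen-bearing C3. C3-C8 is a triple bond on the left and a double bond on the right. The carbon-nitrogen double bond of the ylide is drawn single in the product.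

The product is one neutral molecule with a five-membered ring, containing one nitrogen and one carbon-carbon double bond. Both formal charges are gone. C5 is a stereocentre there, drawn as a single configuration.

A single level serves throughout, B3LYP-D3(BJ)/def2-SVP in the gas phase, for geometries and harmonic frequencies too; each reaction energy is the difference between the separate, relaxed molecules of the two sides: what the product side has, less what the reactant side has; in this class two molecules become one; free energies are for ideal gases at 298.15 K, each species at 1 atm. In electronic energy the reaction energy is -72.6 kcal/mol, in free energy -54.2 kcal/mol: this step's correction comes to +18.4 kcal/mol. By itself the entropy term is +14.9 kcal/mol: of two molecules' translation and rotation only one molecule's is left in the product; the remaining +3.5 kcal/mol of the correction comes from zero-point energy and thermal enthalpy. Whatever the class, over 22,021 computed steps in which two molecules become one, the largest with 28 non-hydrogen atoms, the median of the corrections is +18.1 kcal/mol and four in five fall between +16.1 kcal/mol and +19.7 kcal/mol; where no class is known, add 18.1 kcal/mol to the electronic reaction energy and keep a margin of 2.0 kcal/mol. That margin comes from the classes counted, most of them cycloadditions, and does not hold for every class: many steps that join two molecules add only about 15 kcal/mol. For the 482 steps counted in this class alone the correction has a median of +17.9 kcal/mol and spans +16.3 kcal/mol to +19.5 kcal/mol in four cases of five; this step's own correction lies inside that range. With the class known, add 17.9 kcal/mol to a further step's electronic reaction energy to get the one in free energy, with a margin of 1.6 kcal/mol (how far that range reaches from its median); such a margin covers the correction alone and says nothing of how accurate either reaction energy is. Worked on this step, the rule by the count of molecules gives -54.5 kcal/mol; computed: -54.2 kcal/mol; 0.3 kcal/mol apart, inside the count's margin of 2.0 kcal/mol. With the class known, -72.6 kcal/mol plus 17.9 kcal/mol comes to -54.7 kcal/mol, which leaves 0.5 kcal/mol to the computed -54.2 kcal/mol, inside the class's margin of 1.6 kcal/mol; the nearer estimate is the coarser one.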